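`Cl[C:1]([CH:3]=[CH2:9])=[CH2:6].COC(=O)[C:5](Cl)=[CH2:4]`

Two new bonds have to be made, C9-C4 and C6-C5, and none has to be broken outright. The other changes are changes of bond order: C1-C6, C9-C3 and C4-C5 each drop to a single bond, and C3-C1 rises to a double bond. The whole change is drawn as `Cl[C:1]([CH:3]=[CH2:9])=[CH2:6].COC(=O)[C:5](Cl)=[CH2:4]>>COC(=O)[C@@:5]1(Cl)[CH2:6][C:1](Cl)=[CH:3][CH2:9][CH2:4]1`.

The four-carbon molecule is `C=CC(=C)Cl`, labelled `Cl[C:1]([CH:3]=[CH2:9])=[CH2:6]`. This diene has the carbon chain C6, C1, C3, C9. A chlorine sits on the inner carbon C1, the other inner carbon C3 carries one hydrogen, and C6 and C9 are unsubstituted methylene ends.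

The second molecule is `C=C(Cl)C(=O)OC`, labelled `COC(=O)[C:5](Cl)=[CH2:4]`. Its reacting carbons are C4 and C5. C4 is a methylene end, while C5 bears a chlorine and a methyl ester group, and both of these substituents stand directly on a reacting atom.

The reacting atoms form a ring of six atoms at the transition state, which is endo, with the diene s-cis.

The product is `COC(=O)[C@]1(Cl)CCC=C(Cl)C1`, labelled `COC(=O)[C@@:5]1(Cl)[CH2:6][C:1](Cl)=[CH:3][CH2:9][CH2:4]1`, a cyclohexene whose ring runs C5, C6, C1, C3, C9, C4 and back to C5. The diene's chlorine stays on C1, which is now one of the two carbons of the ring's double bond, and C3 is the other, still carrying its hydrogen. C6, C9 and C4 are ring methylene groups. The second chlorine and the ester group both remain on C5, with the ester group outside the ring. C6 lies between C5 and C1, so one methylene group separates the two chlorine-bearing carbons, and C4 and C9 form the longer link from C5 to C3. C5 now carries four different groups, and the product is drawn as a single enantiomer.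

As drawn, this reaction is a Diels-Alder reaction; a card of that class is counted over 43 such reactions that we have computed ourselves, each with a path that joins its two ends; all of them are computed here along the path that puts the dienophile's carbonyl, cyano or nitro group endo (under the diene, towards its two inner carbons) and places the carbon that bears it 1,3 to the diene's substituted carbon on the new ring, and pair a 2-substituted open-chain diene with a 1,1-disubstituted alkene. The level is ωB97M-V/def2-TZVP//B3LYP-D3(BJ)/def2-SVP in the gas phase, the energies are electronic, and a barrier counts from the separated molecules. On the card the middle eight tenths of the barriers run from 14.4 kcal/mol to 19.2 kcal/mol, around a median of 16.9 kcal/mol. How far such an estimate carries, the members show: left out in turn and given the median of the others, they are missed by 1.6 kcal/mol on the mean; for 63% of them the estimate lies within two kcal/mol. This reaction's own estimate, made without it, is 16.9 kcal/mol. Computed for this reaction itself, the barrier is 17.5 kcal/mol. Against the card's middle eight tenths this barrier lies inside the span. The estimate is 0.6 kcal/mol too low; this miss is smaller than the card's mean error, 1.6 kcal/mol. At the saddle point, C9-C4: between 1.98 Å and 2.11 Å in eight of ten of the card's reactions, 2.04 Å by the card's estimate, 2.07 Å in the calculation; C6-C5: between 2.44 Å and 2.68 Å in eight of ten of the card's reactions, 2.56 Å by the card's estimate, 2.48 Å in the calculation. By how far its bonds have changed, this is an early transition state.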